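Bonds to make and break in `COC(=O)C[C-:8]([N+:3]#[C:6]C)[C:2](C)=[O:9]>>COC(=O)C[c:8]1[n:3][c:6](C)[o:9][c:2]1C`: C6-O9 is the one new bond, and no atom leaves its partner.

As drawn, from left to right, this step is a ring closure of a C-acyl nitrile ylide to an oxazole.

The left side is an open chain with two formal charges: minus on C8, plus on N3. N3 carries a triple bond to C6, and the only other partner of C6 is a methyl group. C8 also holds C2, the carbonyl carbon of an acetyl group whose oxygen is O9, and a methylene group that leads on to a methyl ester. C6 lies two bonds from C8 through N3, and O9 lies two bonds from C8 through C2. C6-O9 closes the ring between these two ends. The right side is a neutral oxazole, a five-membered ring with one oxygen and one nitrogen in it. O9 now bridges C2 and C6, and N3 stands between C6 and C8. C2-O9 drops to a single bond. C8-C2 rises to a double bond. C6-N3, triple on the left, drops to a double bond. The formal charges of the left side have no counterpart on the right.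

Both levels are run on one set of geometries, from B3LYP-D3(BJ)/def2-SVP; each reaction energy is taken between the reactant and the product, each at its lowest located minimum; the energies are electronic, in the gas phase.

This step's reaction energy reads -40.0 kcal/mol at B3LYP-D3(BJ)/def2-SVP and -38.2 kcal/mol at B3LYP-D3(BJ)/def2-TZVP: a shift of +1.8 kcal/mol.

Within the class, over 54 counted steps, the median shift is +2.3 kcal/mol and eight of ten fall between +1.6 kcal/mol and +3.0 kcal/mol; this step is among those counted and lies inside that span.

On a further step of the class, the class's rule gives that step's reaction energy at B3LYP-D3(BJ)/def2-TZVP as the one at B3LYP-D3(BJ)/def2-SVP plus 2.3 kcal/mol, usually to within 0.7 kcal/mol, as far as that span reaches from the median; the margin is on the shift between the two levels alone, not on how accurate either level is.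

On this step: -40.0 kcal/mol plus 2.3 kcal/mol gives -37.7 kcal/mol, where B3LYP-D3(BJ)/def2-TZVP gives -38.2 kcal/mol; the difference, 0.5 kcal/mol, is inside the margin; the rule aside, 1.8 kcal/mol separates the value at B3LYP-D3(BJ)/def2-SVP from the value at B3LYP-D3(BJ)/def2-TZVP.

How often such an estimate holds was counted on some computed cases of the class; for further cases it may hold less often.

With the geometries unchanged, a better level, ωB97M-V/def2-TZVP, gives this step a reaction energy of -48.8 kcal/mol.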